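The reaction as drawn is `CC(C)(C)[CH:5]=[N+:7]=[N-:8].FC(F)[C:3]#[CH:9]>>CC(C)(C)[C@H:5]1[N:7]=[N:8][C:3](C(F)F)=[CH:9]1`. A tert-butyl group sits on C5, the carbon end of the diazo unit, and C5 also carries a hydrogen. On the alkyne, a difluoromethyl group sits on C3, and the terminal carbon C9 bears a hydrogen. N7 stands between C5 and N8. Two bonds form, C5-C9 and N8-C3, and they close a five-membered ring of C5, N7, N8, C3 and C9. C3-C9 goes from a triple to a double bond, C5-N7 drops to a single bond, and C5 becomes a tetrahedral stereocentre.

The step drawn here, read from left to right, is a 1,3-dipolar cycloaddition of a diazo compound to an alkyne.

The forecaster reasoned that the difluoromethyl group would draw electron density along the triple bond. This should lower the barrier relative to an unactivated alkyne. The tert-butyl group next to C5 was thought to work in the opposite direction. The forecaster concluded that these two effects would partly cancel. For the overall energy change, the reaction was expected to release energy. The forecaster argued that two strong sigma bonds would replace one alkyne pi bond and the weak diazo bonding pattern. The forecaster judged the diazo compound to be an energy-rich species.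

How high is the saddle point? Barriers are counted from the separated molecules; unless something else is named they are given in electronic energy, in the gas phase, at ωB97M-V/def2-TZVP//B3LYP-D3(BJ)/def2-SVP. The calculation gives a barrier of 9.5 kcal/mol in electronic energy above the separated molecules at ωB97M-V/def2-TZVP//B3LYP-D3(BJ)/def2-SVP in the gas phase. The blind forecast of 14.0 kcal/mol for the barrier in electronic energy above the separated molecules at ωB97M-V/def2-TZVP//B3LYP-D3(BJ)/def2-SVP in the gas phase lies 4.5 kcal/mol over the calculated value.

The same saddle point also carries a barrier of 14.1 kcal/mol in electronic energy above the complex of the two partners at ωB97M-V/def2-TZVP//B3LYP-D3(BJ)/def2-SVP in the gas phase. The two zeros can be compared at the level of the optimised geometries as well. Counted from the complex of the two partners the barrier in electronic energy at B3LYP-D3(BJ)/def2-SVP in the gas phase is 6.9 kcal/mol higher than counted from the separated molecules. Keep basis-set superposition in mind: with a double-zeta basis, partners that sit close use each other's basis functions, so the complex and the saddle point both come out a few kcal/mol too low relative to the separated molecules.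

Next, the geometries stay fixed while the level of theory changes. The barrier in electronic energy above the separated molecules in the gas phase, always with the saddle point and the minima on both sides as optimised at B3LYP-D3(BJ)/def2-SVP, comes to 6.3 kcal/mol at B3LYP-D3(BJ)/def2-SVP, 11.5 kcal/mol at B3LYP/6-31G(d), 9.1 kcal/mol at ωB97X-D/def2-SVP, 11.4 kcal/mol at ωB97X-D/def2-TZVP and 9.5 kcal/mol at ωB97M-V/def2-TZVP. Each of these levels can be set against the level of the geometries. Set against B3LYP-D3(BJ)/def2-SVP, B3LYP/6-31G(d)//B3LYP-D3(BJ)/def2-SVP raises the barrier, counted from the separated molecules, by 5.2 kcal/mol, both in electronic energy in the gas phase. Set against B3LYP-D3(BJ)/def2-SVP, ωB97X-D/def2-SVP//B3LYP-D3(BJ)/def2-SVP raises the barrier, counted from the separated molecules, by 2.8 kcal/mol, both in electronic energy in the gas phase. Set against B3LYP-D3(BJ)/def2-SVP, ωB97X-D/def2-TZVP//B3LYP-D3(BJ)/def2-SVP raises the barrier, counted from the separated molecules, by 5.1 kcal/mol, both in electronic energy in the gas phase.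

Beyond the saddle point, the path runs to the ring. The geometry's own level gives a -54.3 kcal/mol reaction energy in electronic energy between the minima at the two ends of the path at B3LYP-D3(BJ)/def2-SVP in the gas phase. The step then shows a -58.6 kcal/mol reaction energy in electronic energy between the minima at the two ends of the path at ωB97M-V/def2-TZVP//B3LYP-D3(BJ)/def2-SVP in the gas phase. The calculation also has a -63.2 kcal/mol reaction energy in electronic energy between the separate, relaxed molecules of the two sides at ωB97M-V/def2-TZVP//B3LYP-D3(BJ)/def2-SVP in the gas phase. The blind forecast of -55.0 kcal/mol for the reaction energy in electronic energy between the separate, relaxed molecules of the two sides at ωB97M-V/def2-TZVP//B3LYP-D3(BJ)/def2-SVP in the gas phase lies 8.2 kcal/mol over the calculated value.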